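`C[S@@:2]([CH2:4][CH3:7])=[N:3]S(=O)(=O)c1ccc(Br)cc1`

How does an ethyl group on a sulfur-nitrogen double bond come off, and how high is the barrier?

Start with what the drawing shows. S2 carries a methyl group and an ethyl group, and it is double-bonded to N3. N3 carries a sulfonyl group, and that group bears a benzene ring with a bromine on it. In the ethyl group, C4 is the carbon on S2, and C7 is the next carbon along, the one that holds H7. The reaction as drawn is `C[S@@:2]([CH2:4][CH3:7])=[N:3]S(=O)(=O)c1ccc(Br)cc1>>[CH2:7]=[CH2:4].C[S:2][NH:3]S(=O)(=O)c1ccc(Br)cc1`. Reading the two sides, the H7-N3 bond forms, H7-C7 breaks and C4-S2 breaks, C7-C4 rises to a double bond, and S2-N3 drops to a single bond. S2 keeps its methyl group and stays on N3. As drawn, from left to right, this step is a syn elimination of a sulfilimine over five centres, the nitrogen taking the beta hydrogen, giving an alkene and a sulfenamide.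

Now think ahead from the structures. The forecaster reasoned that N3 would act as an internal base and take H7 from C7 through a cyclic arrangement. It reasoned that no intermediate would appear, so the step should run in one stage through a single transition state. The forecaster expected H7-C7 to change before C4-S2, and it reasoned that C4-S2 would lengthen mostly once H7 was moving. The forecaster reasoned that the transition state should be central, since the reaction should be only mildly exothermic. The forecaster argued that the sulfonyl group should make N3 a weaker base and that C7 would offer no activation; it reasoned that both should push the barrier up.

Now the path itself. Energies are given in electronic energy at B3LYP-D3(BJ)/def2-SVP in the gas phase, unless something else is named, and a barrier is counted from the minimum at the reactant end of the path. Bond orders are Wiberg bond orders in the IAO basis.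

How many stages does the path have? The blind forecast that the path would run in one stage holds: the path has a single stage.

Where does the transition state lie? The transition state comes at 58% of the stretch of the path in which the bonds change.

At this saddle point, look at H7 and at C4-S2. 58% into the stretch of the path in which the bonds change, the electronic energy at B3LYP-D3(BJ)/def2-SVP in the gas phase stands at 22.2 kcal/mol above the minimum at the reactant end of the path; H7-N3 is 1.42 Å long (bond order 0.35), H7-C7 is 1.28 Å long (0.54), C4-S2 is 2.41 Å long (0.45). On where the saddle point stands, the blind forecast that the transition state would be central holds: judged by how far the bond changes have come at the transition state, 45% on average (under 40% early, over 60% late), the transition state is central; the per cent of the stretch says where it lies on the way, which is another measure.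

Do the bonds change together or one after the other? Along the path H7-C7 and H7-N3 change together. For H7-C7 and C4-S2, the blind forecast that H7-C7 would change before C4-S2 along the path has the numbers leaning against it: the bond orders at the saddle point put C4-S2 ahead, though the lead is not wide enough on every measure for a firm call.

How high is the climb? On the same geometries, the calculation puts it at a barrier of 34.3 kcal/mol in electronic energy above the minimum at the reactant end of the path at ωB97M-V/def2-TZVP//B3LYP-D3(BJ)/def2-SVP in the gas phase. The path's own figure is a barrier of 22.2 kcal/mol in electronic energy above the minimum at the reactant end of the path at B3LYP-D3(BJ)/def2-SVP in the gas phase. The blind forecast of 30.0 kcal/mol for the barrier in electronic energy above the minimum at the reactant end of the path at B3LYP-D3(BJ)/def2-SVP in the gas phase came out 7.8 kcal/mol too high.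

Stay with H7-N3, H7-C7 and C4-S2 on the product side of the saddle point. 96% into the stretch of the path in which the bonds change, the electronic energy at B3LYP-D3(BJ)/def2-SVP in the gas phase stands at 1.7 kcal/mol above the minimum at the reactant end of the path; H7-N3 is 1.03 Å long (bond order 0.82), H7-C7 is 1.93 Å long (0.06), C4-S2 is 2.71 Å long (0.09). The point at 96% of that stretch is not the path's end: its energy stands 7.5 kcal/mol above the minimum at the product end of the path. The step has a -5.8 kcal/mol reaction energy in electronic energy between the minima at the two ends of the path at B3LYP-D3(BJ)/def2-SVP in the gas phase. Oxidised sulfur needs a larger basis than def2-SVP. On the same geometries the more reliable ωB97M-V/def2-TZVP gives this step a reaction energy of +1.7 kcal/mol.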